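The question is which bonds change in this step, how far each has come at the transition state, and how high the barrier is. As drawn, the step is `C1CC1[C:8](C1CC1)=[O+:6][O-:7].C[NH:3]C>>C[N:3](C)[C:8](C1CC1)(C1CC1)[O:6][OH:7]`. The step drawn here, read from left to right, is an addition of an N-H bond across a carbonyl oxide. Partner A is `[O-:7][O+:6]=[C:8](C1CC1)C1CC1`, which bears O6, O7 and C8, and partner B is `C[NH:3]C`, which bears H3 and N3.

Two cyclopropyl groups sit on C8, which is joined by a double bond to O6. O6 bears a formal positive charge and carries O7, which bears a formal negative charge and stands at the end of the chain. On the other side, N3 carries two methyl groups and H3. The drawing sets the task: C8-N3 forms, O7-H3 forms, N3-H3 breaks, and C8-O6 drops to a single bond. H3 has to move from N3 to O7. Two questions are open. How far has each bond come at the saddle point, and which partner gives electrons?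

The optimised saddle point has 2.10 Å for C8-N3 and 1.84 Å for O7-H3 and 1.05 Å for N3-H3 at the transition state. For scale, the product end offers C8-N3 measuring 1.48 Å at the product end of the path and O7-H3 measuring 0.99 Å, and the reactant end offers N3-H3 measuring 1.02 Å at the reactant end of the path. By bond order is meant the Wiberg bond order in the IAO basis, by charge the IAO charge, at B3LYP-D3(BJ)/def2-SVP. The saddle point carries a bond order of 0.33 for C8-N3 at the transition state, a bond order of 0.11 for O7-H3 and a bond order of 0.79 for N3-H3. How far is that along each bond's way? C8-N3 stands at 32% of its change in bond order, O7-H3 stands at 10% of its change in bond order, and N3-H3 stands at 10% of its change in bond order. Which bond has come furthest? At the transition state, C8-N3 is further along than O7-H3, and at the transition state, N3-H3 and O7-H3 are about equally far along. Where on the path does this point lie? The three forming and breaking bonds have made 18% of their change in bond order on average at the transition state, and the saddle point is early.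

Which partner gives electrons? Partner B has given up 0.22 e of charge at the transition state, and partner A has taken up 0.22 e of charge at the transition state. N3 carries -0.40 e on N3 at the reactant end of the path and -0.27 e on N3 at the transition state. On the orbital side, the gap from the HOMO of partner B to the LUMO of partner A at B3LYP-D3(BJ)/def2-SVP, 4.3 eV, is smaller than the gap from the HOMO of partner A to the LUMO of partner B at B3LYP-D3(BJ)/def2-SVP, 7.1 eV.

What does it cost to bend each partner into shape? For the energies, the level is ωB97M-V/def2-TZVP//B3LYP-D3(BJ)/def2-SVP in the gas phase, the energies are given in electronic energy and a barrier is counted from the separated molecules, unless something else is named. In the calculation, the electronic distortion energy of partner A at B3LYP-D3(BJ)/def2-SVP in the gas phase, 13.7 kcal/mol, is larger than that of partner B, 1.2 kcal/mol. Once bent, the two partners meet with an electronic interaction energy of -24.2 kcal/mol between the two distorted partners at the transition state at B3LYP-D3(BJ)/def2-SVP in the gas phase.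

How high is the barrier? The calculation gives a barrier of -7.0 kcal/mol at ωB97M-V/def2-TZVP//B3LYP-D3(BJ)/def2-SVP in the gas phase, in electronic energy, above the separated molecules. Beside it stands a barrier of 2.1 kcal/mol at ωB97M-V/def2-TZVP//B3LYP-D3(BJ)/def2-SVP in the gas phase, in electronic energy, above the complex of the two partners. The separated molecules first bind to a complex that lies 9.1 kcal/mol below them; the saddle point lies above that complex and below the separated molecules: hence the minus sign. Where does the step end? It ends with a reaction energy of -39.4 kcal/mol at ωB97M-V/def2-TZVP//B3LYP-D3(BJ)/def2-SVP in the gas phase, in electronic energy, between the separate, relaxed molecules of the two sides.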